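Start from the drawing: `FC(F)(F)c1cccc(Cn2cc3c(n2)CCC[C:4]3=[O:1])c1.[RuH:3]<-1<-2<-3<-4<-56(<-[NH2:6]CC[N]6S(=O)(C)=O)<-[c]6(C(C)C)[cH]5[cH]1[c]2([cH]3[cH]46)C>>FC(F)(F)c1cccc(Cn2cc3c(n2)CCC[C@@H:4]3[OH:1])c1.[Ru:3]1<-2<-3<-4<-5<-6([NH:6]CC[N]1S(=O)(C)=O)<-[cH]1[cH]2[c]3(C(C)C)[cH]6[cH]4[c]51C`. Walking in from the far end, a benzene ring with a trifluoromethyl group sends a methylene to a pyrazole nitrogen; the pyrazole is fused to a ring of carbons, and that ring carries the ketone carbon C4 with its oxygen O1. Across from O1 sits Ru3, carrying hydride H3 and the amine N6 with its proton H6. The coordinates and energies were produced by OrbMol v2 (a neural network potential). In the starting complex Ru3 carries cymene and a mesylated ethylenediamine. An arrow marks a ligand atom that lends electrons to the metal, and arrows from neighbouring carbons stand for one side-on hold. The step is the reduction of a carbonyl group by a ruthenium hydride and the amine bound beside it. By the drawing, C4-H3 and O1-H6 form, and Ru3-H3 and N6-H6 break. The two molecules lie together as one complex at the start and at the end. This is one step of the cycle, from a complex taken as already formed.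

Working from a note on the starting form, the drawing and the kind of step, with no number in hand, the forecaster pictured a concerted but uneven passage around a ring of atoms, with the hydride running ahead and the proton lagging behind. It reasoned that the mesyl group drained charge from the metal, which made the hydride less eager to leave but sharpened the acidity of H6 and eased the electron-poor amido metal left behind, and it allowed the cymene ring a mild attractive contact with the aromatic ring on C4. It took the ketone for the weak partner, its carbonyl conjugated with an electron-rich pyrazole, which left C4 a poor electrophile and pushed the saddle point somewhat later than for a simple aryl ketone. Still, it supposed a hydrogen-bonded complex at the start and no penalty from surroundings on a gas-phase surface, and it settled on a modest barrier. For the product it weighed the gain of forming the alcohol against the loss of the metal hydride, the amine donation and the conjugation, and it judged the change slightly uphill. At the saddle point it pictured C4-H3 well formed and Ru3-H3 stretched only moderately.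

Barriers count from the first minimum, as gas-phase electronic energy; a small network trained on like steps at ωB97M-V/def2-TZVPD corrected each electronic energy. The computation yields a barrier of 20.8 kcal/mol. The barrier is counted from one conformer and arrangement of the partners, and a lower one is not ruled out. The guess for the barrier, 11.0 kcal/mol, lay 9.8 kcal/mol too low. Counted from the start, the final form is 9.1 kcal/mol higher, which leaves 11.7 kcal/mol for the reverse step. For end minus start the forecast came to 5.0 kcal/mol, 4.1 kcal/mol too low. The electronic energies contain no zero-point energy, while a hydrogen moves in this step. OrbMol v2 was trained to match ωB97M-V with def2-TZVPD. Now the geometry. C4-H3 is 1.22 Å at the transition state. On C4-H3 in the transition state the forecaster gave 1.50 Å, which is 0.28 Å too long. At the saddle point Ru3-H3 stands at 1.91 Å. The guess for Ru3-H3 in the transition state, 1.74 Å, proved 0.17 Å too short. At the saddle point O1-H6 measures 1.29 Å, and N6-H6 stands at 1.20 Å at the saddle point. The hydride is across at the transition state, and what remains is the move of the proton. O1-C4 is 1.33 Å in the transition structure, and Ru3-N6 is 2.09 Å in the transition structure. At the transition state the angle Ru3-H3-C4 comes to 151°, and the angle N6-H6-O1 measures 168° at the saddle point. The aromatic ring on C4 faces the ring ligand of Ru3, and the opposite arrangement was not computed. Bond lengths at the start and the end are left out, as too few were checked. The path runs through to the alcohol, and it is less sure that no ion pair, with the hydride alone moved, lies on the way behind a saddle point of its own.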